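How high is the barrier in `CC(=O)OC[C:1]1=[C:2](C)[CH2:5][N:3]=[N:6][CH2:7]1>>CC(=O)OC[C:1]([C:2](C)=[CH2:5])=[CH2:7].[N:3]#[N:6]`, and what does its transition state look like?

On first sight of these structures the forecaster reasoned that the stability of dinitrogen and the gain of conjugation in the diene should carry the step strongly downhill.

As drawn, from left to right, this step is a retro-Diels-Alder loss of dinitrogen from a 3,6-dihydropyridazine to a diene.

Let us read the drawing slowly before going on. The ring as drawn has six atoms. Walking round it, you meet C1, C2, C5, N3, N6 and C7. C1 carries the acetoxymethyl group, C2 carries the methyl group, and C5 and C7 are plain methylene carbons. C1 and C2 share a double bond, and so do N3 and N6. The two bonds that must break are C5-N3 and C7-N6. On the product side, C5-C2 and C1-C7 rise to double bonds, C2-C1 drops to a single bond, and N6-N3 rises to a triple bond.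

Now back to the forecaster's reasoning. From so exergonic a step the forecaster concluded that the transition state should come early. It expected the two carbon-nitrogen bonds to be only moderately stretched at that point. The forecaster judged that the groups on C1 and C2 would hardly perturb the breaking bonds. It also expected C5-N3 to be a shade shorter than C7-N6, as the bond remote from the acetoxymethyl group. For the height of the climb, the forecaster argued that the main cost would be the partial loss of two sigma bonds before the new pi bonds had formed. It expected some help from the fragmentation in a free-energy count.

Now let us open the calculation and take one thing at a time. The saddle point has a single imaginary frequency of 535i cm-1. Along the path the bonds change in one stage. Of the stretching of the two breaking bonds in the imaginary mode, C5-N3 makes up 53%.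

Keep your eye on the breaking bonds. The path begins with C5-N3 measuring 1.50 Å at the reactant end of the path, and the saddle point has C5-N3 measuring 1.88 Å at the transition state. The forecast of 2.10 Å for C5-N3 came out 0.22 Å too long.

The second breaking bond is the same kind of story to read: the path begins with C7-N6 measuring 1.50 Å at the reactant end of the path, and the saddle point has C7-N6 measuring 1.79 Å at the transition state. The forecast of 2.14 Å for C7-N6 came out 0.35 Å too long. The guess that C5-N3 would be a shade shorter than C7-N6 does not hold: at the saddle point C5-N3 is the longer of the two.

Lengths are one measure, and bond orders are another. By bond order is meant the Wiberg bond order in the IAO basis, by charge the IAO charge. The two breaking bonds appear as C5-N3 with a bond order of 0.56 at the transition state and C7-N6 with a bond order of 0.61. The carbon frame has C5-C2 with a bond order of 1.30, C1-C7 with a bond order of 1.26 and C2-C1 with a bond order of 1.49. The nitrogen pair stands with N6-N3 with a bond order of 2.35.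

Look at the nitrogens as well. The reactant end has a charge of -0.10 e on N3 at the reactant end of the path, and the saddle point has a charge of -0.07 e on N3 at the transition state. Its neighbour starts with a charge of -0.09 e on N6 at the reactant end of the path and reaches a charge of -0.06 e on N6 at the transition state.

How far have the breaking bonds come? C5-N3 stands at 41% of its change in bond order, and C7-N6 stands at 36% of its change in bond order. On average the two breaking bonds stand at 39% of their change in bond order. The blind forecast that the transition state would be early holds: the saddle point is early.

That leaves the energies, the part of your question about height. Energies are given in free energy (low modes after Grimme, 1 M) at B3LYP-D3(BJ)/def2-SVP in the gas phase, unless something else is named, and a barrier is counted from the minimum at the reactant end of the path. The step as a whole comes with a reaction energy in free energy (low modes after Grimme, 1 M) between the minima at the two ends of the path at B3LYP-D3(BJ)/def2-SVP in the gas phase that comes to -37.3 kcal/mol.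

Surroundings can be tried too. Going from the gas phase to the SMD (solvation model based on density) continuum model of toluene at B3LYP-D3(BJ)/def2-SVP, in electronic energy, raises the barrier, counted from the reactant at its lowest located minimum, by 1.7 kcal/mol. Going from the gas phase to the SMD (solvation model based on density) continuum model of acetonitrile at B3LYP-D3(BJ)/def2-SVP, in electronic energy, raises the barrier, counted from the reactant at its lowest located minimum, by 2.9 kcal/mol.

Other treatments of the same geometries come next. One gives a barrier of 7.6 kcal/mol in free energy (low modes after Grimme, 1 M) above the minimum at the reactant end of the path at B3LYP-D3(BJ)/def2-TZVP//B3LYP-D3(BJ)/def2-SVP in the gas phase. A further one gives a barrier of 13.1 kcal/mol in free energy (low modes after Grimme, 1 M) above the minimum at the reactant end of the path at PBE0-D3(BJ)/def2-SVP//B3LYP-D3(BJ)/def2-SVP in the gas phase. Another gives a barrier of 11.8 kcal/mol in free energy (low modes after Grimme, 1 M) above the minimum at the reactant end of the path at PBE0-D3(BJ)/def2-TZVP//B3LYP-D3(BJ)/def2-SVP in the gas phase.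

Back at the reference treatment, the calculation arrives at a barrier of 8.9 kcal/mol in free energy (low modes after Grimme, 1 M) above the minimum at the reactant end of the path at B3LYP-D3(BJ)/def2-SVP in the gas phase. The blind forecast of 23.0 kcal/mol for the barrier in free energy (low modes after Grimme, 1 M) above the minimum at the reactant end of the path at B3LYP-D3(BJ)/def2-SVP in the gas phase came out 14.1 kcal/mol too high. With the geometries unchanged, a better level, ωB97M-V/def2-TZVP, gives this step a reaction energy of -42.3 kcal/mol in free energy.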